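For the step `c1coc([C:2]#[N+:10][CH-:1][C:9]2=[C:7]([CH3:5])CCCC2)c1>>c1coc(/[CH:2]=[N:10]/[CH:1]=[C:9]2/CCCC[C:7]2=[CH2:5])c1`, what barrier does each available level of theory give, and by how much do the values differ from one level to another?

In the reactant, C2 carries a furan ring and is triply bonded to N10, which bears the formal positive charge. N10 is singly bonded to C1, a carbon with one hydrogen and the formal negative charge. C1 is attached to C9, a member of a six-membered carbocycle, and C9 is doubly bonded to its ring neighbour C7. C7 carries the methyl group, whose carbon is C5, and H5 is one of the hydrogens of that methyl group.

The step drawn here, read from left to right, is a [1,6] shift of hydrogen from a methyl group, cis to the dipole on the far carbon of the vinyl group, to the nitrile carbon of a C-vinyl nitrile ylide, giving a 2-azatriene.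

In the product the former H5 is bonded to C2. H5-C2 forms and H5-C5 breaks. C5-C7 rises to a double bond, C9-C1 rises to a double bond, C2-N10 drops to a double bond, and C7-C9 drops to a single bond.

The saddle point of this shift and the minima on both sides were optimised at B3LYP-D3(BJ)/def2-SVP. Every other level is a single point on those geometries, and the two single points here are at B3LYP-D3(BJ)/6-31G(d) and ωB97M-V/def2-TZVP. How high is the barrier at the geometry's own level? What do the two single points give, and how far does each stand from that value?

To begin with the convention, unless something else is named, barriers are counted from the reactant at its lowest located minimum and given in electronic energy, in the gas phase, at B3LYP-D3(BJ)/def2-SVP. The transfer of H5 from C5 to C2 has a 13.3 kcal/mol barrier in electronic energy above the reactant at its lowest located minimum at B3LYP-D3(BJ)/def2-SVP in the gas phase. The first single point gives a 13.3 kcal/mol barrier in electronic energy above the reactant at its lowest located minimum at B3LYP-D3(BJ)/6-31G(d)//B3LYP-D3(BJ)/def2-SVP in the gas phase. The second yields a 16.5 kcal/mol barrier in electronic energy above the reactant at its lowest located minimum at ωB97M-V/def2-TZVP//B3LYP-D3(BJ)/def2-SVP in the gas phase.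

Now the energy of the whole step, from the reactant to the product. The geometry's own level gives a -20.4 kcal/mol reaction energy in electronic energy between the reactant and the product, each at its lowest located minimum at B3LYP-D3(BJ)/def2-SVP in the gas phase. The first single point has a -21.5 kcal/mol reaction energy in electronic energy between the reactant and the product, each at its lowest located minimum at B3LYP-D3(BJ)/6-31G(d)//B3LYP-D3(BJ)/def2-SVP in the gas phase. The second comes to a -24.0 kcal/mol reaction energy in electronic energy between the reactant and the product, each at its lowest located minimum at ωB97M-V/def2-TZVP//B3LYP-D3(BJ)/def2-SVP in the gas phase.

How do the barriers of the single points stand against the geometry's own value? Taking them in the same order, set against B3LYP-D3(BJ)/def2-SVP, B3LYP-D3(BJ)/6-31G(d)//B3LYP-D3(BJ)/def2-SVP moves the barrier, counted from the reactant at its lowest located minimum, by 0.0 kcal/mol: the two values count as about the same; both barriers are in electronic energy in the gas phase. For the second single point, set against B3LYP-D3(BJ)/def2-SVP, ωB97M-V/def2-TZVP//B3LYP-D3(BJ)/def2-SVP raises the barrier, counted from the reactant at its lowest located minimum, by 3.2 kcal/mol; both barriers are in electronic energy in the gas phase.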